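`C[C:4]1=[N+:3]([O-:6])CCC1.C1COC([C:2]#[CH:9])O1`

Two bonds have to be made here, C4-C9 and O6-C2, and the 1,3-dioxolan-2-yl member draws the whole job: `C[C:4]1=[N+:3]([O-:6])CCC1.C1COC([C:2]#[CH:9])O1>>C[C@:4]12CCC[N:3]1[O:6][C:2](C1OCCO1)=[CH:9]2`. As a synthetic chemist I start with what stands left of the arrow. One partner is `C[C:4]1=[N+:3]([O-:6])CCC1`, a five-membered ring with a double bond between C4 and N3. C4 carries a methyl group, N3 carries a formal plus charge, and O6 hangs on N3 with a formal minus charge. Three methylene groups close that ring. The other partner is `[CH:9]#[C:2]C1OCCO1`, an alkyne at the end of a chain: C9 carries a hydrogen and C2 carries the group.

Now follow the atoms. O6 reaches over to C2, and C4 reaches over to C9. C4-N3 drops to a single bond, and the triple bond between C9 and C2 ends up as a double bond. Nothing on the drawing is cut outright. The product is `C[C@@:4]12[CH:9]=[C:2](C3OCCO3)[O:6][N:3]1CCC2`, with a new five-membered ring made of O6, C2, C9, C4 and N3. That ring shares its C4-N3 edge with the old ring, and C4 ends up with four different neighbours. In the calculation, the reacting atoms form a ring of five atoms at the transition state in every member.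

The ring partner stays the same throughout, and C9 keeps its hydrogen. Only the group on C2 changes, and the atom that joins it to C2 lies one bond away from the reacting atoms. Three members put an unsaturated ring straight onto C2: `[CH:9]#[C:2]c1ccoc1` has the 3-furyl group, `[CH:9]#[C:2]c1ccco1` the 2-furyl group and `[CH:9]#[C:2]c1ccncc1` the 4-pyridyl group. In the 2-furyl group the ring oxygen is bonded directly to the carbon that holds C2. In the 3-furyl group that oxygen is two bonds from the same carbon, and in the 4-pyridyl group the ring nitrogen is three bonds from it. The other two members put a saturated carbon on C2. In the 1,3-dioxolan-2-yl group that carbon holds two ring oxygens, and in `[CH:9]#[C:2]CC(=O)OC` a methylene group links C2 to an ester group.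

That leaves the questions I care about. How high is the climb for each group, how far have the new bonds come at the top, and what changes along with the barrier?

The height comes first. The level is ωB97M-V/def2-TZVP//B3LYP-D3(BJ)/def2-SVP in the gas phase, the energies are given in electronic energy and a barrier is counted from the complex of the two partners, unless something else is named. Put a saturated group and an unsaturated one side by side: the barrier in electronic energy above the complex of the two partners at ωB97M-V/def2-TZVP//B3LYP-D3(BJ)/def2-SVP in the gas phase for the 1,3-dioxolan-2-yl member, 20.1 kcal/mol, and that for the 3-furyl member, 20.8 kcal/mol, are about the same. The ester chain and the 2-furyl group come next: the highest barriers in electronic energy above the complex of the two partners at ωB97M-V/def2-TZVP//B3LYP-D3(BJ)/def2-SVP in the gas phase in the series are about the same: 22.7 kcal/mol for the 2-furyl member and 22.7 kcal/mol for the (methoxycarbonyl)methyl member. The 4-pyridyl group remains, and it comes with a 19.5 kcal/mol barrier in electronic energy above the complex of the two partners at ωB97M-V/def2-TZVP//B3LYP-D3(BJ)/def2-SVP in the gas phase for the 4-pyridyl member. Across the group, the calculation finds a range of 3.2 kcal/mol between the lowest and the highest value of the barrier in electronic energy above the complex of the two partners at ωB97M-V/def2-TZVP//B3LYP-D3(BJ)/def2-SVP in the gas phase in the series.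

Now to the bonds themselves. By bond order is meant the Wiberg bond order in the IAO basis, by charge the IAO charge, at B3LYP-D3(BJ)/def2-SVP. With that settled, where on the path does the top of the climb stand, and how far have the two new bonds come there? The transition state is early in all five members. Take the group with two oxygens on its joining carbon: C4-C9 has covered 34% of the way to its product bond order at the transition state of the 1,3-dioxolan-2-yl member, and O6-C2 has covered 30% of the way to its product bond order. The 2-furyl group offers a second case: C4-C9 has covered 38% of the way to its product bond order at the transition state of the 2-furyl member, and O6-C2 has covered 24% of the way to its product bond order.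

A bond order is one way to look at the new bond to C2, and a plain distance is another. How long is the O6-C2 contact at the transition state? In rising order of the length of O6-C2 at the transition state: the 1,3-dioxolan-2-yl member, 2.08 Å, and the (methoxycarbonyl)methyl member, 2.10 Å, about the same; the 3-furyl member, 2.17 Å, and the 4-pyridyl member, 2.19 Å, about the same; the 2-furyl member, 2.25 Å. Does that distance go along with the barrier here?

Among the five members, in three of the five pairs that differ in both, the lower barrier in electronic energy above the complex of the two partners at ωB97M-V/def2-TZVP//B3LYP-D3(BJ)/def2-SVP in the gas phase goes with the shorter O6-C2 distance at the transition state, in the other two with the longer: the two do not go one way together; in two further pairs the barrier differs though that distance does not.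

Now the reaction energies. In rising order of the reaction energy in electronic energy between the minima at the two ends of the path at ωB97M-V/def2-TZVP//B3LYP-D3(BJ)/def2-SVP in the gas phase: the 1,3-dioxolan-2-yl member, -42.3 kcal/mol, and the 4-pyridyl member, -42.3 kcal/mol, about the same; the 3-furyl member, -40.4 kcal/mol; the (methoxycarbonyl)methyl member, -38.7 kcal/mol, and the 2-furyl member, -38.5 kcal/mol, about the same. Does the reaction energy go along with the barrier here?

Among the five members, in every pair that differs in both, the lower barrier in electronic energy above the complex of the two partners at ωB97M-V/def2-TZVP//B3LYP-D3(BJ)/def2-SVP in the gas phase goes with the lower reaction energy between the minima at the two ends of the path.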